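`NC(=O)[N+:5](O)([O-:2])[CH2:1]O`

C1-O2 forms and C1-N5 breaks: these are the bonds that the step has to make and to give up. In the reactant `NC(=O)[N+:5](O)([O-:2])[CH2:1]O` the methylene carbon C1 is bonded to N5, which bears a formal positive charge, and N5 holds O2, which bears a formal negative charge. In the product `NC(=O)[N:5](O)[O:2][CH2:1]O` C1 is bonded to O2, and both formal charges are gone.

What path does C1 take? It leaves N5 for an atom that is itself bonded to N5. At the saddle point the reacting atoms C1, O2 and N5 form a ring of three atoms.

Where do the structures come from? The saddle point and the minima on both sides of it were optimised at B3LYP-D3(BJ)/def2-SVP in the gas phase; every other level named below is a single point on those structures. For the energies a convention is needed: the level is B3LYP-D3(BJ)/def2-SVP in the gas phase and the energies are given in electronic energy, unless something else is named; a barrier is counted from the minimum at the reactant end of the path.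

How much of the barrier belongs to the level at which it is quoted? That question splits into parts, taken in turn.

What does the dispersion term do to this saddle point? Here at B3LYP-D3(BJ)/def2-SVP, in electronic energy, the D3(BJ) dispersion term moves the barrier, counted from the minimum at the reactant end of the path, by 0.7 kcal/mol, which counts as about the same.

What does the change to the other functional and basis set do? In the calculation, set against B3LYP-D3(BJ)/def2-SVP, ωB97M-V/def2-TZVP//B3LYP-D3(BJ)/def2-SVP moves the barrier, counted from the minimum at the reactant end of the path, by 0.8 kcal/mol, which counts as about the same, both in electronic energy in the gas phase.

How high is the climb itself for the move of C1 from N5 to O2? Level by level, keeping the structures of the saddle point and of the minima on both sides as B3LYP-D3(BJ)/def2-SVP gave them, the barrier in electronic energy above the minimum at the reactant end of the path in the gas phase is 52.3 kcal/mol at B3LYP-D3(BJ)/def2-SVP, 51.5 kcal/mol at B3LYP/def2-SVP and 51.5 kcal/mol at ωB97M-V/def2-TZVP.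

Where does the product end lie against the reactant end? At the level of the geometries the step has a reaction energy in electronic energy between the minima at the two ends of the path at B3LYP-D3(BJ)/def2-SVP in the gas phase that comes to -15.2 kcal/mol. With the dispersion term left out, the single points yield a reaction energy in electronic energy between the minima at the two ends of the path at B3LYP/def2-SVP//B3LYP-D3(BJ)/def2-SVP in the gas phase that comes to -16.4 kcal/mol. The remaining level assigns the step a reaction energy in electronic energy between the minima at the two ends of the path at ωB97M-V/def2-TZVP//B3LYP-D3(BJ)/def2-SVP in the gas phase that comes to -16.1 kcal/mol.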